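Let us begin with what the forecaster could see: the structures, the bonds that change, the level and the medium. What it could not see was any number from the calculation. You can look at the same drawing now: `c1cc(C(C)(C)C)ccc1C[N:6](Cc1ccccc1C)Cc1nc[nH]c1.c1(F)ccc([CH2:8][Br:5])cc1>>Cc1ccccc1C[N@@+:6](Cc1ccc(C(C)(C)C)cc1)(Cc1c[nH]cn1)[CH2:8]c1ccc(F)cc1.[Br-:5]`. The step is a displacement of halide from an alkyl halide by a tertiary amine.

What can you read off it? In the substrate N6 carries three carbon arms, and one of these arms ends in a ring with two nitrogens. In the fluorobenzyl bromide C8 carries Br5 and a benzene ring with fluorine in the para position. Two bonds change: N6-C8 forms and C8-Br5 breaks.

How high would you put the barrier from that alone? The forecaster reasoned that charge separation from two neutral partners would raise it. It reasoned that the three arms on N6 would raise it further. The forecaster thought that the fluorophenyl ring would help by conjugating with C8, and that the para fluorine would have little net effect. It expected the ring hydrogen on nitrogen in the imidazole to reach the departing bromide and ease the growing negative charge. The forecaster concluded that these effects would partly offset one another.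

And the geometry? C8-Br5 should be stretched well beyond its normal length. N6-C8 should be fairly advanced but long, again because of the arms on N6.

Now you can turn to the calculation. The origin of the energies and coordinates is OrbMol v2, a neural network potential. Gas-phase free energy (low modes after Grimme, 298 K, 1 atm) is meant, counted from the partners' complex, unless noted.

How high is the step, then? The calculation arrives at a 29.3 kcal/mol barrier. The blind guess of 21.0 kcal/mol for the barrier lies 8.3 kcal/mol under the calculated value. The path was traced from one starting conformer.

Next comes the transition state itself. The charges and the Wiberg bond orders come from GFN2-xTB. How far have the two bonds come? You can read that from an N6-C8 bond order of 0.31 in the transition structure and a C8-Br5 bond order of 0.48. What shape do the three reacting atoms make? The computed structure has N6-C8-Br5 at 160° at the transition state.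

Now take the breaking bond. The computed geometries pair C8-Br5 at 1.96 Å at the start of the path with C8-Br5 measuring 2.54 Å at the saddle. The guess of 2.55 Å for C8-Br5 is 0.01 Å longer than the calculated value.

And the forming bond? Here you can set N6-C8 at 1.53 Å at the product end of the path beside N6-C8 of length 2.07 Å at the transition state. The forecast of 2.10 Å for N6-C8 is 0.03 Å longer than the calculated value. The potential aims to copy ωB97M-V in def2-TZVPD.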